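`NC(=O)[CH2:11]/[CH:8]=[CH:9]\[CH:3]=[CH:4]/[CH:7]=[CH2:5]>>NC(=O)/[CH:11]=[CH:8]/[CH:9]=[CH:3]\[CH:4]=[CH:7]/[CH3:5]`

`FC(F)(F)[CH2:11]/[CH:8]=[CH:9]\[CH:3]=[CH:4]/[CH:7]=[CH2:5]>>FC(F)(F)/[CH:11]=[CH:8]/[CH:9]=[CH:3]\[CH:4]=[CH:7]/[CH3:5]`

The pair shown is made of two reactions of a single class: from left to right as drawn, a [1,7]-sigmatropic hydrogen shift each time.

Both the carbamoyl member and the trifluoromethyl member are built on one open chain of seven carbons, linked in the order C11, C8, C9, C3, C4, C7, C5. On the left-hand side of each reaction, C11 is a saturated carbon carrying H11, a second hydrogen and one substituent, and C5 is a methylene end; the chain holds three double bonds, C8-C9, C3-C4 and C7-C5. On the right-hand side of each, the same atoms stand as an isomer: C5 is a methyl end, and C11 is a double-bond carbon. The new bond is H11-C5, and H11-C11 is lost. C11-C8, C9-C3 and C4-C7 each rises to a double bond, while C8-C9, C3-C4 and C7-C5 each drops to a single bond. The one group that differs is the substituent on C11: a carbamoyl group in the carbamoyl member, a trifluoromethyl group in the trifluoromethyl member. On both sides it sits directly on C11, an atom whose bonds change, at the opposite end of the chain from C5.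

Two reaction energies within 1.0 kcal/mol of each other are too close to call; otherwise the more negative one is named as the lower; what is compared throughout is the electronic reaction energy in the gas phase; right-hand side less left-hand side, taken between the reactant and the product, each at its lowest located minimum: that is either member's reaction energy; at neither level is a structure relaxed again: reactants and products stand as optimised at B3LYP-D3(BJ)/def2-SVP.

At B3LYP/def2-SVP, -6.4 kcal/mol is computed as the reaction energy of the carbamoyl member, -1.5 kcal/mol as that of the trifluoromethyl member; the carbamoyl member's reaction energy is the lower of the two, by 4.9 kcal/mol.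

The carbamoyl member has a reaction energy of -5.1 kcal/mol at B3LYP-D3(BJ)/def2-SVP, the trifluoromethyl member one of -1.2 kcal/mol: a difference of 3.9 kcal/mol, and the carbamoyl member lies lower.

Subtracting the carbamoyl member's reaction energy from the trifluoromethyl member's gives the energy of a formal exchange: the trifluoromethyl member's reaction forwards, the carbamoyl member's backwards.

The carbamoyl member's reaction energy shifts by +1.3 kcal/mol between B3LYP/def2-SVP and B3LYP-D3(BJ)/def2-SVP; the trifluoromethyl member's shifts by +0.3 kcal/mol; the difference was +4.9 kcal/mol and becomes +3.9 kcal/mol: a change of 1.0 kcal/mol.

The count for this class covers 164 pairs built from 66 reactions: 0.3 kcal/mol is the median size of a difference's change, 1.1 kcal/mol that of a reaction energy's shift; in eight pairs out of ten the change is 0.7 kcal/mol or less; for the 92 pairs that can be ranked at B3LYP/def2-SVP, the ranking at B3LYP-D3(BJ)/def2-SVP is the same in 82, reversed in none and too close to call in 10; this pair is part of that count.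

If the pair is a new one of this class, the difference at B3LYP/def2-SVP serves as the estimate at B3LYP-D3(BJ)/def2-SVP, to within 0.7 kcal/mol eight times out of ten; the ranking is kept in 82 of 92 ranked pairs; single reaction energies are shifted at least twice as much, 1.1 kcal/mol against 0.3 kcal/mol in the median; the counts compare one setting with the other and give no verdict on either level.

This pair's own difference changes by 1.0 kcal/mol between the two settings, outside the rule's 0.7 kcal/mol; at B3LYP/def2-SVP as at B3LYP-D3(BJ)/def2-SVP, the lower reaction energy belongs to the carbamoyl member.

How often such an estimate holds was counted on some computed cases of the class; for further cases it may hold less often.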